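`[CH3:3][OH:8].C[C:6](C)=[N:1]c1c(F)c(F)c(F)c(F)c1F>>[CH2:3]=[O:8].C[CH:6](C)[NH:1]c1c(F)c(F)c(F)c(F)c1F`

`[CH3:3][OH:8].C[C:6](C)=[N:1]C1CCCC1>>[CH2:3]=[O:8].C[CH:6](C)[NH:1]C1CCCC1`

One class holds both reactions shown: taken from left to right as drawn, either one is an uncatalysed transfer of two hydrogens from an alcohol to an imine.

The single change between the two structures is the group on N1: the pentafluorophenyl member has a pentafluorophenyl group there, and the cyclopentyl member has a cyclopentyl group. In each member, the left-hand side holds two separate molecules: methanol and an imine with a double bond between C6 and N1. The right-hand side also holds two separate molecules: formaldehyde and a secondary amine, in which N1 carries a hydrogen and C6 carries a hydrogen of its own. The bonds are the same in both members. The right-hand side has two bonds that the left-hand side lacks, H3-C6 and H8-N1. Two bonds of methanol are gone, H3-C3 and O8-H8. C3-O8 rises to a double bond, and C6-N1 drops to a single bond. The pentafluorophenyl group is a six-membered carbon ring with a fluorine on five of its carbons, and the remaining carbon is the point of attachment. The cyclopentyl group is a saturated ring of five carbons, attached through one of them. On both sides of each reaction, that attachment carbon is bonded directly to N1, an atom whose bonds change, with N1 between it and C6. The fluorines of the pentafluorophenyl member lie further off, out on the ring.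

The four reaction energies are electronic energies, computed for the gas phase; the same structures, those optimised at B3LYP-D3(BJ)/def2-SVP, are used at both levels; a reaction energy is, for both members, the difference between the separate, relaxed molecules of the two sides, left-hand side subtracted from right-hand side; which member has the lower, that is the more negative, reaction energy is said only for differences above 1.0 kcal/mol.

At B3LYP/def2-SVP the pentafluorophenyl member shows a reaction energy of -1.5 kcal/mol, the cyclopentyl member one of 1.6 kcal/mol: a difference of 3.1 kcal/mol, and the pentafluorophenyl member lies lower.

At B3LYP-D3(BJ)/def2-SVP the reaction energy of the pentafluorophenyl member is -2.3 kcal/mol and that of the cyclopentyl member 0.8 kcal/mol; the two differ by 3.1 kcal/mol, with the pentafluorophenyl member the lower.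

The difference, the cyclopentyl member's reaction energy less the pentafluorophenyl member's, is itself a reaction energy: that of a formal exchange, the cyclopentyl member's reaction run forwards and the pentafluorophenyl member's run backwards.

On going from B3LYP/def2-SVP to B3LYP-D3(BJ)/def2-SVP the reaction energy of the pentafluorophenyl member shifts by -0.8 kcal/mol, the one of the cyclopentyl member by -0.8 kcal/mol; the difference is +3.1 kcal/mol both times: unchanged to the tenth.

For this class the count runs over 166 pairs, which draw on 154 reactions: the median shift of a reaction energy is 0.5 kcal/mol in size, the median change of a difference 0.2 kcal/mol; eight in ten differences change by 0.6 kcal/mol or less; 115 pairs can be ranked at B3LYP/def2-SVP, and at B3LYP-D3(BJ)/def2-SVP the ranking is unchanged in 107, reversed in none and lost, as too close, in 8; that count includes this pair.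

Looking ahead to the next pair of this class, take the difference as it stands at B3LYP/def2-SVP and use that value at B3LYP-D3(BJ)/def2-SVP: eight pairs out of ten stay within 0.6 kcal/mol; the lower member stays the lower in 107 of 115 pairs that can be ranked; for a single reaction energy the median shift is 0.5 kcal/mol, two times the difference's 0.2 kcal/mol or more; agreement between the two settings is counted; the accuracy of either level is a separate matter.

The rule holds exactly here: the difference is the same to the tenth at both settings; and the pentafluorophenyl member keeps the lower reaction energy from B3LYP/def2-SVP to B3LYP-D3(BJ)/def2-SVP.

How often such an estimate holds was counted on some computed cases of the class; for further cases it may hold less often.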